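`C[N:9]=[N+:8]=[N-:3].C[C:5]([N+](=O)[O-])=[CH2:2]`

Five atoms make up the ring in which everything happens here: N9, N8 and N3 from the azide, C2 and C5 from the alkene. The azide is `C[N:9]=[N+:8]=[N-:3]`, with a methyl group on N9 and N3 as the open end of the chain. The alkene is `C[C:5]([N+](=O)[O-])=[CH2:2]`, where C2 is the methylene end and C5 carries both a methyl group and the nitro group. The product is `C[N:9]1[N:8]=[N:3][C@:5](C)([N+](=O)[O-])[CH2:2]1`, a ring of five members as drawn.

Reading the two sides against each other gives the bond changes. N9-C2 forms, which joins the nitrogen bearing the methyl group to the methylene carbon. N3-C5 forms, which joins the free end of the azide to the carbon bearing the nitro group. C2-C5 drops to a single bond. N9-N8 drops to a single bond as well. N8 and N3 remain joined by a double bond in the drawn product, and C5 becomes a carbon with four different neighbours.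

That leaves the things a drawing cannot tell. How long are the two new bonds at the start of the stretch in which the bonds change, and what does the energy stand at there? Where on that stretch does the transition state lie? How high is the barrier? And how does the shape of the path look, in one go or in several?

Some conventions are needed for what comes next. In this text, energies are given in electronic energy at B3LYP-D3(BJ)/def2-SVP in the gas phase, unless something else is named, and a barrier is counted from the complex of the two partners. Also, by bond order is meant the Wiberg bond order in the IAO basis, by charge the IAO charge.

The place to start is the reactant end of the stretch, with an eye on the two gaps that the new bonds have to close, from N9 to C2 and from N3 to C5. In the calculation, 1% into the stretch of the path in which the bonds change, the electronic energy at B3LYP-D3(BJ)/def2-SVP in the gas phase stands at 7.0 kcal/mol above the complex of the two partners; N9-C2 is 2.47 Å long (bond order 0.08), N3-C5 is 2.69 Å long (0.04).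

Next comes the top of the path, and the same two gaps are again what to look at, along with the bond orders that go with them. As computed, 42% into that stretch the energy stands at 17.2 kcal/mol; N9-C2 is 2.03 Å long (bond order 0.40), N3-C5 is 2.27 Å long (0.28). On the position of the saddle point, judged by how far the bond changes have come, the transition state is early.

What of each new bond taken by itself, further along? For the bond at the methylene end, N9-C2 is half changed at 48% of the stretch of the path in which the bonds change. For the bond at the carbon with the nitro group, N3-C5 is half changed at 60% of that stretch. As for the shape of the whole event, along the path the bonds change in one stage.

The last question is the height of the barrier, which is the number a synthetic chemist will want to carry away. The path traced above has a barrier in electronic energy above the complex of the two partners at B3LYP-D3(BJ)/def2-SVP in the gas phase that comes to 17.2 kcal/mol. A second treatment of the energy on the same geometries yields a barrier in electronic energy above the complex of the two partners at ωB97M-V/def2-TZVP//B3LYP-D3(BJ)/def2-SVP in the gas phase that comes to 20.3 kcal/mol.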